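In `C[O:2][CH2:1][C@@H:7](C)CO>>C[O+:2]=[CH-:1].C[CH2:7]CO`, C7-H1 forms, C1-H1 breaks and C1-C7 breaks. The class of this step gathers steps that start from one molecule, drawn from two public data sets and recomputed at one level, in each of which, as here, a carbon-hydrogen bond forms, a carbon-carbon bond breaks, a carbon-hydrogen bond breaks and a carbon-oxygen single bond becomes a double bond. In the steps of one class the same bonds change and the same ones share an atom; the members have at most 10 non-hydrogen atoms.

The reactant, `C[O:2][CH2:1][C@@H:7](C)CO`, is an open-chain molecule with a three-carbon backbone, a methoxy group at one end of that backbone and a hydroxyl group at the other, and a methyl branch on the central carbon. Three labelled heavy atoms lie next to one another in it. O2 is the ether oxygen, bonded to a methyl group and to C1. C1 is a methylene carbon: it carries two hydrogens, H1 being one of them, and is bonded to O2 and C7. C7 is the stereocentre of the molecule, and it bears one hydrogen, a methyl group, a hydroxymethyl group and C1. H1 is the atom that changes partners, bonded to C1 on the left of the arrow and to C7 on the right. One molecule gives two. In `[CH-:1]=[O+:2]C`, O2-C1 rises to a double bond, C1 bears one hydrogen and a formal negative charge, and O2 bears a formal positive charge. In the propyl alcohol `C[CH2:7]CO`, C7 now carries two hydrogens, the former H1 among them. At the saddle point, C1, C7 and H1 form a three-membered ring of reacting atoms, with O2 outside it.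

Measured from the minimum at the reactant end of the path, the two barriers share one level, B3LYP-D3(BJ)/def2-SVP, which also gave geometries and harmonic frequencies; the gas counts as ideal, 1 atm, 298.15 K; in this class one molecule passes through the saddle point. To the electronic barrier are added the changes in zero-point energy and thermal enthalpy and the entropy term, which is minus the temperature times the change in entropy. In electronic energy the barrier is 83.1 kcal/mol, in free energy 77.4 kcal/mol: this step's correction comes to -5.7 kcal/mol. The entropy term alone comes to -1.2 kcal/mol: a single molecule keeps its translation and nearly all its rotation on the way to the saddle point. Over 199 counted steps of the class: a median correction of -4.2 kcal/mol, -6.1 kcal/mol to -3.2 kcal/mol for four in five; this step's correction lies inside that range. To estimate a further step of this class, take 4.2 kcal/mol off its electronic barrier and expect to be within 1.9 kcal/mol, as for at least four in five counted steps. Checked on this step itself: 78.9 kcal/mol from the rule, 77.4 kcal/mol from the calculation, a distance of 1.5 kcal/mol, inside the margin.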